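`[H]/N=C1/[C-:8](C)[CH2:9][N+:7]1=[CH2:5]`

One bond has to break: C9-N7. Nothing new forms. I start from `[H]/N=C1/[C-:8](C)[CH2:9][N+:7]1=[CH2:5]`. It holds a four-membered ring. N7 carries the positive charge and an exocyclic methylene, C5. C8 carries the negative charge and a methyl group. C9 is the methylene between C8 and N7. The imine carbon closes the ring on the other side.

I cut C9-N7 and the ring opens. C8 and C9 stay joined, and C8-C9 rises to a double bond. Both formal charges vanish. N7 keeps its double bond to C5 as drawn. What I get is the open chain `[H]/N=C(/[C:8](C)=[CH2:9])[N:7]=[CH2:5]`. One step, one saddle point.

Now I need energies, and a convention for them. For everything below, barriers are counted from the minimum at the reactant end of the path; unless something else is named they are given in electronic energy, in the gas phase, at B3LYP-D3(BJ)/def2-SVP. The saddle point and the minima on both sides were optimised at B3LYP-D3(BJ)/def2-SVP. Every other level is a single point on those geometries.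

What is open? How does the barrier differ once the dispersion term is left out? What does a change of level do to it? How high is it at each level?

I take the dispersion term to begin with. The comparison says that at B3LYP-D3(BJ)/def2-SVP, in electronic energy, the D3(BJ) dispersion term moves the barrier, counted from the minimum at the reactant end of the path, by 0.2 kcal/mol, which counts as about the same.

Next level in my order. On the same set of geometries, going from B3LYP-D3(BJ)/def2-SVP to M06-2X/def2-TZVP//B3LYP-D3(BJ)/def2-SVP, in electronic energy in the gas phase, raises the barrier, counted from the minimum at the reactant end of the path, by 1.6 kcal/mol.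

Then the remaining level. Here, going from B3LYP-D3(BJ)/def2-SVP to ωB97M-V/def2-TZVP//B3LYP-D3(BJ)/def2-SVP, in electronic energy in the gas phase, moves the barrier, counted from the minimum at the reactant end of the path, by 0.5 kcal/mol, which counts as about the same.

The shifts are told. Now the barriers themselves, level by level. Computed for this ring opening, the barrier in electronic energy above the minimum at the reactant end of the path in the gas phase, always with the saddle point and the minima on both sides as optimised at B3LYP-D3(BJ)/def2-SVP, comes to 13.8 kcal/mol at B3LYP-D3(BJ)/def2-SVP, 14.0 kcal/mol at B3LYP/def2-SVP, 15.4 kcal/mol at M06-2X/def2-TZVP and 14.3 kcal/mol at ωB97M-V/def2-TZVP.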